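`C#C[CH:9]([C:7]#[CH:6])[OH:4]`

You want the bonds that have to be made and broken between O4, C6 and C9: which are they in `C#C[CH:9]([C:7]#[CH:6])[OH:4]>>C#C[CH:9]=[C:7]=[CH:6][OH:4]`? Sorted by what happens to the bonds, this step stands with steps that start from one molecule, from two public data sets, recomputed alike, in which likewise a carbon-oxygen bond forms, a carbon-oxygen bond breaks, a carbon-carbon single bond becomes a double bond and a carbon-carbon triple bond becomes a double bond. For the class it counts which bonds change and which of them share an atom, nothing else in the molecule; no member has more than 8 non-hydrogen atoms.

Let us answer from the drawing: O4-C6 forms and O4-C9 breaks. What is the reactant? It is an alcohol whose central carbon, C9, bears the hydroxyl oxygen O4, one hydrogen and two ethynyl groups. Which of the two ethynyl groups takes part? It is the one joined to C9 through C7, and its end carbon C6 carries a hydrogen. C7 bears only its two carbon neighbours, C9 and C6. Where does the oxygen end up, then? On C6, two carbons along the chain from C9, with C7 between them. What happens in the carbon chain? C7-C6 drops to a double bond and C9-C7 rises to a double bond. How many atoms react? Four of them, O4, C9, C7 and C6, and at the saddle point they form a ring of four atoms. What is new in the product? An allene runs along C9, C7 and C6, with the hydroxyl group and a hydrogen on C6, and a hydrogen and the remaining ethynyl group on C9.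

Electronic energies in the gas phase, barriers from the minimum at the reactant end of the path; both levels on geometries from B3LYP-D3(BJ)/def2-SVP. From B3LYP-D3(BJ)/def2-SVP to ωB97M-V/def2-TZVP this step's barrier goes from 64.6 kcal/mol to 65.5 kcal/mol: by +0.9 kcal/mol. Over 34 steps of the class, computed alike, that change has a median of +0.1 kcal/mol; its middle eight tenths run from -0.8 kcal/mol to +3.0 kcal/mol: this step lies inside that span. A small median move, +0.1 kcal/mol: the allowance is what to mind; for a next step of this class computed alike, add the class's median to its barrier at B3LYP-D3(BJ)/def2-SVP and allow 2.9 kcal/mol either way for the barrier at ωB97M-V/def2-TZVP: in the class itself that held for eight of ten or more of the steps. Taken as it is, this step's barrier at B3LYP-D3(BJ)/def2-SVP misses the one at ωB97M-V/def2-TZVP by 0.9 kcal/mol; adding the median gives 64.7 kcal/mol and leaves 0.8 kcal/mol: within the allowance. This step is itself among the 34 steps counted.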